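Which bonds have to be made and which have to be broken in `O=S(=O)(c1ccccc1)[C:9]([CH:5]=[CH2:8])=[CH2:3].N#C[C:7]#[CH:1]>>N#C[C:7]1=[CH:1][CH2:3][C:9](S(=O)(=O)c2ccccc2)=[CH:5][CH2:8]1`? Two bonds form, C8-C7 and C3-C1. Nothing has to break outright, and every old neighbour stays attached. Still, the drawing asks for more than the two new bonds. C5-C9 rises to a double bond, while C8-C5 and C9-C3 each drop to a single bond. C7-C1 is drawn triple on the left and double on the right. The phenylsulfonyl group stays on C9 and the cyano group stays on C7, and the product carries a ring of six carbons.

As drawn, from left to right, this step is a Diels-Alder reaction with an alkyne as the dienophile.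

What has to be known next? Where the saddle point lies on the energy scale, and how much that figure depends on the level used to obtain it. At the saddle point the reacting atoms form a ring of six atoms. That structure and the minima on both sides were optimised at B3LYP-D3(BJ)/def2-SVP, and every other level here is a single point on those geometries. For the energies, the level is B3LYP-D3(BJ)/def2-SVP in the gas phase, the energies are given in electronic energy and a barrier is counted from the separated molecules, unless something else is named.

How far does the barrier shift with the level? Take the shifts ahead of the barriers themselves, beginning with a change of functional at the same basis set: from B3LYP-D3(BJ)/def2-SVP to B3LYP/def2-SVP//B3LYP-D3(BJ)/def2-SVP the barrier, counted from the separated molecules, rises by 9.8 kcal/mol; both barriers are in electronic energy in the gas phase. A second change of functional, again at that basis set, is the next thing to test: from B3LYP-D3(BJ)/def2-SVP to ωB97X-D/def2-SVP//B3LYP-D3(BJ)/def2-SVP the barrier, counted from the separated molecules, rises by 4.5 kcal/mol; both barriers are in electronic energy in the gas phase. Now the basis set alone is changed: from B3LYP-D3(BJ)/def2-SVP to B3LYP-D3(BJ)/def2-TZVP//B3LYP-D3(BJ)/def2-SVP the barrier, counted from the separated molecules, rises by 1.7 kcal/mol; both barriers are in electronic energy in the gas phase.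

A shift says nothing about where the barrier stands, so each barrier still has to be named with its level attached. The starting entry is a 10.3 kcal/mol barrier in electronic energy above the separated molecules at B3LYP-D3(BJ)/def2-SVP in the gas phase. Next in the same order stands a 20.1 kcal/mol barrier in electronic energy above the separated molecules at B3LYP/def2-SVP//B3LYP-D3(BJ)/def2-SVP in the gas phase. The second single point carries a 14.8 kcal/mol barrier in electronic energy above the separated molecules at ωB97X-D/def2-SVP//B3LYP-D3(BJ)/def2-SVP in the gas phase. The third brings a 12.0 kcal/mol barrier in electronic energy above the separated molecules at B3LYP-D3(BJ)/def2-TZVP//B3LYP-D3(BJ)/def2-SVP in the gas phase.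

One question remains open: what lies between the two ends of the path, the separated molecules and the ring? The starting entry here is a reaction energy that comes to -71.9 kcal/mol in electronic energy between the separate, relaxed molecules of the two sides at B3LYP-D3(BJ)/def2-SVP in the gas phase. The same minima then carry a reaction energy that comes to -66.5 kcal/mol in electronic energy between the separate, relaxed molecules of the two sides at B3LYP/def2-SVP//B3LYP-D3(BJ)/def2-SVP in the gas phase. The second single point on them brings a reaction energy that comes to -79.1 kcal/mol in electronic energy between the separate, relaxed molecules of the two sides at ωB97X-D/def2-SVP//B3LYP-D3(BJ)/def2-SVP in the gas phase. The third gives a reaction energy that comes to -65.8 kcal/mol in electronic energy between the separate, relaxed molecules of the two sides at B3LYP-D3(BJ)/def2-TZVP//B3LYP-D3(BJ)/def2-SVP in the gas phase.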